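What has to happen to the atoms in `[CH3:3][C:9][Br:4]>>[CH2:3]=[CH:9][Br:4]`?

One bond has to be made and one has to be broken: H3-C9 forms and H3-C3 breaks. The step drawn here, read from left to right, is a 1,2-shift of hydrogen in a singlet carbene. Take the left side atom by atom. The reactant, `[CH3:3][C:9][Br:4]`, is a carbene whose carbon C9 has two neighbours, C3 and Br4. C9 carries no hydrogen on this side. C3 is a methyl carbon, bonded to C9 and to three hydrogens, and H3 is one of those three. On the right stands `[CH2:3]=[CH:9][Br:4]`, which is bromoethene, an alkene. H3 passes from C3 to C9. On the product side, C3 is a methylene end with two hydrogens, and C9 has three neighbours: C3, Br4 and the former H3. C3-C9, drawn single on the left, rises to a double bond on the right.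

The geometries come from B3LYP-D3(BJ)/def2-SVP and stay the same at both levels; the energies are electronic, in the gas phase; a reaction energy is the difference between the reactant and the product, each at its lowest located minimum. This step's reaction energy is -59.3 kcal/mol at B3LYP-D3(BJ)/def2-SVP and -58.0 kcal/mol at B3LYP-D3(BJ)/def2-TZVP; the shift is +1.3 kcal/mol. Within the class, over 117 counted steps, the median shift is +1.5 kcal/mol and eight of ten fall between +0.7 kcal/mol and +2.2 kcal/mol; this step is among those counted and lies inside that span. Given a further step of the class, add 1.5 kcal/mol to the value at B3LYP-D3(BJ)/def2-SVP, and the result estimates its reaction energy at B3LYP-D3(BJ)/def2-TZVP, usually to within 0.8 kcal/mol, that span's farthest reach from its median; it is the shift's spread that the margin measures: how near either level comes to the true value is another matter. Applied to this step, the rule turns -59.3 kcal/mol into -57.8 kcal/mol (plus 1.5 kcal/mol), against -58.0 kcal/mol at B3LYP-D3(BJ)/def2-TZVP, 0.2 kcal/mol away, inside the margin.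

How often such an estimate holds was counted on some computed cases of the class; for further cases it may hold less often.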